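Which groups sit on or next to the reacting atoms of `[H]/N=[C:2](/[NH2:8])[CH2:3][C:1]#N>>N=[C:2]=[CH2:3].N#[C:1][NH2:8]`? The methylene carbon C3 stands between C2 and C1. C2 is the carbon of an amidine group: it bears the imine nitrogen and the amino nitrogen N8. C1 is the carbon of a cyano group.

What changes in this step is this: a carbon-nitrogen bond forms, a carbon-carbon bond breaks, a carbon-nitrogen bond breaks and a carbon-carbon single bond becomes a double bond; the class of this step holds steps that start from one molecule, taken from two public data sets and computed anew, that share one pattern of such changes with it. The sorting looks at the changing bonds and at which of them share an atom, at nothing beyond in the molecule; the members hold up to 10 non-hydrogen atoms.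

What is the starting point? It is one open-chain molecule, `[H]/N=[C:2](/[NH2:8])[CH2:3][C:1]#N`, with six non-hydrogen atoms and no formal charge as drawn. N8 bears two hydrogens, the imine nitrogen one, and C3 two. In this molecule N8 and C1 are joined through C2 and C3, a path of three bonds.

Which bonds change? N8-C1 forms, in the same step C3-C1 breaks and C2-N8 breaks, and C3-C2 rises to a double bond. The reacting atoms are C1, C2, C3 and N8, and at the saddle point they form a ring of four atoms.

What is new in the products? The step gives two molecules. In the ketenimine `[CH2:3]=[C:2]=N`, C2 now bears double bonds to C3 and to its nitrogen, and C3 is a methylene end. In cyanamide `N#[C:1][NH2:8]`, C1 now bears N8 in place of C3.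

Measured from the minimum at the reactant end of the path, the two barriers share one level, B3LYP-D3(BJ)/def2-SVP in the gas phase, which also gave geometries and harmonic frequencies; in this class one molecule passes through the saddle point. The zero-point energy is the vibrational energy left at absolute zero; the saddle point's share less the starting point's is added to the electronic barrier. This step's barrier is 89.5 kcal/mol in electronic energy and 87.6 kcal/mol with zero-point energy: a correction of -1.9 kcal/mol. In the 387 steps counted for this class the median correction is -2.6 kcal/mol, four in five from -3.4 kcal/mol to -1.6 kcal/mol; this step's correction lies inside that range. An estimate for a further step of the class: its electronic barrier with 2.6 kcal/mol taken off, give or take 1.0 kcal/mol; at least four counted steps in five bear that out. The rule's answer for this step is 86.9 kcal/mol, the calculated barrier 87.6 kcal/mol; they part by 0.7 kcal/mol: inside the margin.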